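In `C[C@@H:6]1[CH:4]=[CH:5][O:7]1>>C/[CH:6]=[CH:4]/[CH:5]=[O:7]` the bond that has to be broken is O7-C6, and the bonds to be made are second bonds between atoms already joined, at O7-C5 and at C4-C6.

As drawn, from left to right, this step is a four-electron ring opening of a 2H-oxete.

The molecule on the left is a four-membered ring of one oxygen and three carbons, with one double bond in it. C6 is bonded to O7 and to C4, and it carries a methyl group and one hydrogen, which makes it a stereocentre as drawn. C4 and C5 each carry one hydrogen, and C5 is bonded to O7. The molecule on the right is an open chain, an aldehyde with C5 as its carbonyl carbon and O7 as its carbonyl oxygen. O7-C5 rises to a double bond. C4-C6 rises to a double bond, drawn E. C5-C4 drops to a single bond. On the right C6 is an alkene carbon bearing the methyl group and one hydrogen, and its stereocentre is gone.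

Reaction energies are differences between the reactant and the product, each at its lowest located minimum; the comparison is of electronic energies in the gas phase; both levels are run on one set of geometries, from B3LYP-D3(BJ)/def2-SVP. This step's reaction energy is -29.5 kcal/mol at B3LYP-D3(BJ)/def2-SVP and -31.1 kcal/mol at B3LYP-D3(BJ)/def2-TZVP, a shift of -1.6 kcal/mol. In this class, with 319 steps counted, the shift has its median at -0.9 kcal/mol; -1.8 kcal/mol to -0.1 kcal/mol holds eight of ten; this step, one of those counted, lies inside that span. On a further step of the class, the class's rule gives its reaction energy at B3LYP-D3(BJ)/def2-TZVP as the one at B3LYP-D3(BJ)/def2-SVP less 0.9 kcal/mol, allowing 0.9 kcal/mol (how far the span above reaches from its median); such a margin covers the move from one level to the other and says nothing of the error left at the second. Worked on this step, -29.5 kcal/mol less 0.9 kcal/mol makes -30.4 kcal/mol; the value computed at B3LYP-D3(BJ)/def2-TZVP is -31.1 kcal/mol, a gap of 0.7 kcal/mol, inside the margin.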